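`[C@@]12(CO[C@:4](CC1)([CH2:7]C2)[C:5](=[O:1])[N:2]1[CH2:3][C@](S(=O)(=O)c2ccc(F)cc2)(c2ccc(cc2)C(C(F)(F)F)(C(F)(F)F)F)C[CH2:6]1)C(O)=O`

Start with the rings. You have a bridged bicycle, with an ether oxygen in one of its bridges and a carboxylic acid on one bridgehead, and a pyrrolidine ring. A carbonyl group joins them, with its carbon C5 bonded to the other bridgehead, C4, and to the ring nitrogen N2. On the far side of the pyrrolidine, a quaternary ring carbon bonded to C3 carries a benzene ring with a perfluoroisopropyl group and a sulfonyl group bearing a fluorophenyl ring. C6, by contrast, is bonded to a plain methylene.

`[C@@]12(CO[C@:4](CC1)([CH2:7]C2)[C:5](=[O:1])[N:2]1[CH2:3][C@](S(=O)(=O)c2ccc(F)cc2)(c2ccc(cc2)C(C(F)(F)F)(C(F)(F)F)F)C[CH2:6]1)C(O)=O`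

What moves here? Look at C5-N2, the bond between the carbonyl carbon and the ring nitrogen. The step is a turn about the carbon-nitrogen bond in a tertiary amide. Which ring carbon keeps company with O1? The side of O1 is held by C3 at the outset and by C6 at the finish. The source of both energies and geometries is OrbMol v2, which is a neural network potential.

The forecaster began with the ring nitrogen, which donates well into the carbonyl, and took the intrinsic barrier for an unhindered acyl group to be moderately high. The fully substituted bridgehead C4 was then judged to press against whichever ring methylene lay opposite O1, straining the planar form and twisting it a little, and the perpendicular top was thought to relieve part of that strain and pull the barrier down. The ether oxygen on C4 was taken to withdraw electrons and make the carbonyl a little more demanding of donation, which gave a small amount back. At the top, the forecaster pictured the nitrogen turning pyramidal and donation being lost, leaving the axis as long as an ordinary single bond between an acyl carbon and an amine nitrogen. The rotamers seemed to differ only remotely, with C3 neighbouring the crowded carbon that carries the aryl and sulfonyl groups and C6 neighbouring a plain methylene. The encumbered C3 side faced the small O1 at the outset and the bulky bicycle near C7 at the finish, which placed the finish a little above the outset.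

Now turn to the calculation. What happens along the axis? At the top C5-N2 comes to 1.43 Å; it is 1.36 Å at the outset and 1.37 Å at the finish. The guess of 1.44 Å for the axis at the saddle point was 0.01 Å too long. And around the nitrogen? At the top the total of the bond angles around N2 comes to about 330°; it is 354° at the outset and 359° at the finish. At the top C3 and C6 straddle the carbonyl plane and lean toward O1. At the outset the dihedral angle O1-C5-N2-C6 is about -165°, at the top 52°, at the finish about -5°. C4-C5 turns as well on the way: the torsion C7-C4-C5-O1 is about 85° at the outset, 124° at the top and about -130° at the finish. The potential approximates ωB97M-V in def2-TZVPD.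

How tall is the climb? Counting starts at the starting form, in gas-phase electronic energy, if nothing else is said. The path passes a saddle point 17.4 kcal/mol above the start in electronic energy. One initial conformer stands behind the barrier. On the barrier in electronic energy the forecaster named 14.0 kcal/mol, which is 3.4 kcal/mol too low. The vibrational analysis yields a free energy barrier of 16.8 kcal/mol at 298 K (low modes after Grimme). And where does the path finish? The end lies 5.5 kcal/mol above the start in electronic energy. For end minus start in electronic energy the guess was 0.6 kcal/mol, 4.9 kcal/mol too low. Only one of the two ways over the top was computed.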